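To get from left to right in `c1ccc([C:2]#[N+:4][S-:1])cc1.Fc1ccccc1[C:9]#[CH:7]>>Fc1ccccc1-[c:9]1[c:2](-c2ccccc2)[n:4][s:1][cH:7]1`, two bonds have to be made, C2-C9 and S1-C7, and none has to be broken outright. On the left, S1 carries the formal negative charge, N4 carries the formal positive charge, and C2 bears a phenyl group. In the alkyne, C9 bears the fluorophenyl group and C7 bears a hydrogen. The two ends of the alkyne can therefore be told apart, and the drawing says which way round they go: C9 ends up next to C2, and C7 ends up next to S1. C2-N4 and C9-C7 are both drawn as triple bonds on the left, and both atom pairs stand in the ring on the right. Reading around that ring from S1 gives N4, C2, C9, C7 and back to S1. The product is drawn with a five-membered ring of one sulfur, one nitrogen and three carbons, with the two aryl groups on neighbouring carbons. The step drawn here, read from left to right, is a 1,3-dipolar cycloaddition of a nitrile sulfide to an alkyne.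

Anyone planning this step has three things to ask. How high is the climb, where on the way does the top lie, and how far have the two new bonds come there? The setting, unless another is named: electronic energy, B3LYP-D3(BJ)/def2-SVP, the gas phase, with a barrier measured from the complex of the two partners. Bond orders are Wiberg bond orders in the IAO basis and charges are IAO charges.

How high is the climb? The calculation gives a barrier of 14.8 kcal/mol in electronic energy above the complex of the two partners at B3LYP-D3(BJ)/def2-SVP in the gas phase. Beside it stands a barrier of 16.5 kcal/mol in electronic energy above the complex of the two partners at ωB97M-V/def2-TZVP//B3LYP-D3(BJ)/def2-SVP in the gas phase.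

Where does the transition state lie? The transition state lies at 30% of the stretch of the path in which the bonds change. Look there at the atom pairs C2 and C9, and S1 and C7: once 30% of the stretch of the path in which the bonds change lies behind, the electronic energy at B3LYP-D3(BJ)/def2-SVP in the gas phase has come to 14.8 kcal/mol above the complex of the two partners; C2-C9 measures 2.39 Å (bond order 0.21), S1-C7 measures 2.51 Å (0.32).

How far have the two forming bonds come at the transition state, taken as a pair? The two forming bonds have made 22% of their change in bond order at the transition state, on average: by that measure (under 40% early, over 60% late) it is early; where it lies on the way, in per cent of the stretch, is another measure. The path runs in one stage.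

Keep an eye on C2-C9 and S1-C7 for the next point on the path: once 76% of the stretch of the path in which the bonds change lies behind, the electronic energy at B3LYP-D3(BJ)/def2-SVP in the gas phase has come to 25.2 kcal/mol below the complex of the two partners; C2-C9 measures 1.72 Å (bond order 0.92), S1-C7 measures 2.11 Å (0.93). At 76% of that stretch the path is not yet at its end: the energy there lies 42.4 kcal/mol above the minimum at the product end of the path. The step as a whole comes out as a -67.6 kcal/mol reaction energy in electronic energy between the minima at the two ends of the path at B3LYP-D3(BJ)/def2-SVP in the gas phase. B3LYP-D3(BJ)/def2-SVP puts this step's reaction energy too high: on the same geometries ωB97M-V/def2-TZVP gives -77.4 kcal/mol.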